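Here is the step I keep staring at, `O=[N+]([O-])c1cccc(-[c:5]2[o:6][c:1](=O)[n:3](C3CC3)[n:2]2)c1>>O=[C:1]=[O:6].O=[N+]([O-])c1cccc([C:5]#[N+:2][N-:3]C2CC2)c1`: how high is its barrier, and what does its transition state look like?

Good question, and we can take it slowly. Let us begin with a forecaster who could see only the structures, the bonds that change, the level and the medium. That forecaster could see no computed energy, no computed length and no computed bond order.

So read the drawing as it could be read. The reactant is a five-membered ring. Walk round it: C5, O6, C1, N3, N2, and back to C5. C1 carries the carbonyl oxygen, N3 carries the cyclopropyl group, and C5 carries the nitro-substituted benzene ring. Of the ring bonds, C5-O6 and N3-C1 break. C1 leaves with O6 and its carbonyl oxygen as carbon dioxide. C5, N2 and N3 remain as an open chain, drawn with a triple bond at C5 and with formal charges, plus on N2 and minus on N3.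

The step drawn here, read from left to right, is a loss of carbon dioxide from a 1,3,4-oxadiazol-2(3H)-one to a nitrile imine.

Now follow the forecaster's thinking. The forecaster reasoned that carbon dioxide would be an exceptionally stable leaving fragment. It reasoned that the ring would give up a delocalisation of its own and that the dipole left over would be high in energy. The forecaster concluded that the step would be clearly uphill and that the barrier would lie above the reaction enthalpy. The forecaster judged that the groups on C5 and N3 would change that picture only slightly.

The forecaster argued that C5-O6 would be the weaker link, since its cleavage would cost little of the amide-type delocalisation binding N3-C1. It also reasoned that C5 would take on triple-bond character toward N2 as the ring opened. The forecaster expected C5-O6 to be the more stretched of the two bonds at the transition state. The forecaster expected a central transition state, since the step would be uphill while the departing molecule would be strongly stabilising.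

With that in mind, let us turn to the calculation, and take the energies to start with. What follows is enthalpy at ωB97M-V/def2-TZVP on geometries from B3LYP-D3(BJ)/def2-SVP in the gas phase, with each barrier counted from the minimum at the reactant end of the path, wherever nothing else is named.

The step as a whole comes with a reaction energy of 45.9 kcal/mol between the minima at the two ends of the path, in enthalpy at ωB97M-V/def2-TZVP//B3LYP-D3(BJ)/def2-SVP in the gas phase. Reaching the saddle point takes a 60.6 kcal/mol barrier above the minimum at the reactant end of the path, in enthalpy at ωB97M-V/def2-TZVP//B3LYP-D3(BJ)/def2-SVP in the gas phase. The blind forecast of 40.0 kcal/mol for the barrier in enthalpy above the minimum at the reactant end of the path at ωB97M-V/def2-TZVP//B3LYP-D3(BJ)/def2-SVP in the gas phase lies 20.6 kcal/mol under the calculated value.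

Now go back to the ring and look at the carbon-oxygen bond. The optimised structures have a C5-O6 distance of 1.36 Å at the reactant end of the path and a C5-O6 distance of 2.44 Å at the transition state. The forecast of 2.02 Å for C5-O6 is 0.42 Å shorter than the calculated value.

Next, take the nitrogen-carbonyl bond in the same way. Here the calculation has an N3-C1 distance of 1.38 Å at the reactant end of the path and an N3-C1 distance of 1.69 Å at the transition state. The forecast of 1.85 Å for N3-C1 is 0.16 Å longer than the calculated value.

What about the route between the two ends? The path has a single stage. Along the path C5-O6 changes before N3-C1.

One note before the finer detail: the bond orders are of Wiberg's kind, in the IAO basis and the charges are IAO charges, at B3LYP-D3(BJ)/def2-SVP. On the ring oxygen the calculation has -0.31 e on O6 at the reactant end of the path and -0.52 e on O6 at the transition state. On the carbonyl carbon the same two points of the path give 0.53 e on C1 at the reactant end of the path and 0.58 e on C1 at the transition state.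

Finally, how far have the bonds come at the saddle point? The two breaking bonds there show a C5-O6 bond order of 0.13 and an N3-C1 bond order of 0.58. The remaining three bonds on our list show a C5-N2 bond order of 2.18, a C1-O6 bond order of 1.59 and an N2-N3 bond order of 1.29. C5-O6 stands at 88% of its change in bond order, and N3-C1 stands at 50% of its change in bond order. On average the two breaking bonds stand at 69% of their change in bond order. The blind forecast that the transition state would be central does not hold: the saddle point is late.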